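Read the starting material `[H]/N=C(\C[CH:3]=[CH2:7])[CH:4]=[C:9]=O` as drawn. An imine carbon sits in the middle and carries two arms. One arm is the ketene: C4, a carbon with one hydrogen, is attached directly to the imine carbon and is doubly bonded to C9, which in turn bears the oxygen. The other arm is an allyl group: a methylene links the imine carbon to C3, and C3 is doubly bonded to the terminal methylene C7. In the product `[H]/N=C1\C[CH:3]2[C:9](=O)[CH:4]1[CH2:7]2` the C3-C9 bond forms and the C4-C7 bond forms, so a cyclobutanone is closed across a five-membered ring that holds the imine carbon. C4-C9 drops to a single bond and C3-C7 drops to a single bond. The reacting atoms make up a ring of four.

From the structures alone, a forecaster reasoned as follows. It thought that C9 would be the electron-hungry carbon of the ketene and should reach for the alkene at C3. It expected C4-C7 to stay long at the top of the climb and to close only afterwards, so that the path would run in two stages through one transition state. The forecaster judged that the transition state should sit midway. The forecaster argued that the tether would help, but that the plain terminal alkene and the tight bicyclic product should keep the climb from being easy.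

Now to the calculation, followed from the reactant end to the product end. A word on conventions: unless something else is named, an energy here is an electronic energy at B3LYP-D3(BJ)/def2-SVP in the gas phase, and a barrier is counted from the minimum at the reactant end of the path. For the bonds, the bond orders are of Wiberg's kind, in the IAO basis.

The place to look at to begin with is the top of the climb, with an eye on the two new bonds of the four-membered ring. There, 49% into the stretch of the path in which the bonds change, the electronic energy at B3LYP-D3(BJ)/def2-SVP in the gas phase stands at 30.5 kcal/mol above the minimum at the reactant end of the path; C4-C7 is 2.47 Å long (bond order 0.36), C3-C9 is 1.67 Å long (0.69). On the location of the saddle point, the blind forecast that the transition state would be central holds: judged by how far the bond changes have come, the transition state is central. At the transition state, C3-C9 is further along than C4-C7.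

What does the sequence of the two closures look like over the whole path? C3-C9 is half changed at 35% of the stretch of the path in which the bonds change, while C4-C7 is half changed at 57% of that stretch. The blind forecast that C3-C9 would change before C4-C7 along the path holds: along the path C4-C7 lags behind C3-C9.

Next, look at the product end of the stretch, where the question is how the remaining side of the ring stands. In the computed path, 98% into the stretch of the path in which the bonds change, the electronic energy at B3LYP-D3(BJ)/def2-SVP in the gas phase stands at 6.9 kcal/mol above the minimum at the reactant end of the path; C4-C7 is 1.76 Å long (bond order 0.85), C3-C9 is 1.54 Å long (0.92). As to the number of stages, the blind forecast that the path would run in two stages does not hold: the path has a single stage.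

That leaves the height of the climb. The path's own top corresponds to a barrier of 30.5 kcal/mol in electronic energy above the minimum at the reactant end of the path at B3LYP-D3(BJ)/def2-SVP in the gas phase. A single-point energy on the same geometries gives a barrier of 33.2 kcal/mol in electronic energy above the minimum at the reactant end of the path at ωB97M-V/def2-TZVP//B3LYP-D3(BJ)/def2-SVP in the gas phase. For the height, the blind forecast of 27.0 kcal/mol for the barrier in electronic energy above the minimum at the reactant end of the path at B3LYP-D3(BJ)/def2-SVP in the gas phase was 3.5 kcal/mol too low.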